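In `CCC[C:6]1=[CH:1][CH2:9][O:2][C:8](=O)[CH2:3]1>>CCC[C:6]([CH:1]=[CH2:9])=[CH2:3].O=[C:8]=[O:2]`, which bonds change, and what barrier does the calculation give for this step?

Two bonds have to break, C3-C8 and C9-O2, and both lie in the ring of the reactant. The step drawn here, read from left to right, is a retro-hetero-Diels-Alder loss of carbon dioxide from a 3,6-dihydro-2-pyranone to a diene.

The reactant, `CCC[C:6]1=[CH:1][CH2:9][O:2][C:8](=O)[CH2:3]1`, is a ring of six atoms: reading round it, we pass C6, C1, C9, O2, C8 and C3, and then return to C6. C6 and C1 share the one carbon-carbon double bond of the ring. C6 bears the propyl chain and no hydrogen, while C1 bears one hydrogen. C9 is a methylene group between C1 and the ring oxygen O2. C8 is the carbonyl carbon: it holds an unlabelled oxygen by a double bond and is joined to O2 by a single bond, and this makes up an ester group closed into the ring. C3 is another methylene group, between C8 and C6.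

Breaking C3-C8 and C9-O2 cuts the ring into two fragments: one holds C3, C6, C1 and C9, and the other holds C8, O2 and the carbonyl oxygen. C3-C6 rises to a double bond, C1-C9 rises to a double bond, and O2-C8 rises to a double bond. C6-C1 drops to a single bond. The products are the open-chain diene `[CH2:9]=[CH:1][C:6](=[CH2:3])CCC`, with methylene ends at C3 and C9 and the propyl chain on C6, and carbon dioxide, `O=[C:8]=[O:2]`, in which C8 now bears two oxygens, each by a double bond.

Both barriers are electronic energies in the gas phase, counted from the reactant at its lowest located minimum, on geometries from B3LYP-D3(BJ)/def2-SVP. 44.1 kcal/mol at M06-2X/def2-TZVP, 42.5 kcal/mol at ωB97M-V/def2-TZVP: this step's barrier moves by -1.6 kcal/mol between the two. Among the 476 steps of its class computed alike the median move is -1.4 kcal/mol; between -1.8 kcal/mol and -0.9 kcal/mol lie eight of ten: this step lies inside that span. Add the class's median to a barrier at M06-2X/def2-TZVP: in eight of ten or more of these steps the sum lay within 0.5 kcal/mol of the barrier at ωB97M-V/def2-TZVP; on a next step of the class allow for as much. For this step too the sum came within the allowance: 42.7 kcal/mol, 0.2 kcal/mol from its barrier at ωB97M-V/def2-TZVP.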